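Question: which bonds change, in what sequence and at what cost in energy, when the reaction `C[CH:7]([NH2:6])[CH2:8][C:1]1(C)O[CH:5]1O>>C[C:1](O[CH2:5]O)=[CH2:8].[H]/[N:6]=[CH:7]\C` runs?

The reacting atoms form a ring of six atoms at the transition state: H6, N6, C7, C8, C1 and C5, with H6 standing between N6 and C5. In the reactant, N6 is the nitrogen of an amino group on C7. C7 also carries a methyl group and is joined to C1 through the methylene carbon C8. C1 carries a second methyl group and belongs to a three-membered ring made up of C1, C5 and an oxygen atom, and C5 bears a hydroxyl group.

Reading the two sides of the arrow, C5-H6 forms, while N6-H6, C7-C8 and C1-C5 break, so one bond forms and three break. C7-N6 rises to a double bond, and C1-C8 rises to a double bond. The ring oxygen stays bonded to both C1 and C5, so the three-membered ring opens into a chain with that oxygen between the two carbons. One fragment is `[CH2:8]=[C:1](C)O[CH2:5]O`, which holds C8, C1, the oxygen and C5, with the former H6 now on C5 beside the hydroxyl group. The other fragment is `[H]/[N:6]=[CH:7]\C`, which holds N6, C7 and the methyl group of C7.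

For the numbers that now come, what follows is electronic energy at B3LYP-D3(BJ)/def2-SVP in the gas phase wherever nothing else is named, with each barrier counted from the minimum at the reactant end of the path. Bond orders are Wiberg bond orders in the IAO basis and charges are IAO charges.

The atoms to watch are H6 between N6 and C5, then C7 with C8, and C1 with C5. 51% into the stretch of the path in which the bonds change, the electronic energy at B3LYP-D3(BJ)/def2-SVP in the gas phase stands at 67.7 kcal/mol above the minimum at the reactant end of the path; C5-H6 is 1.52 Å long (bond order 0.30), N6-H6 is 1.17 Å long (0.59), C7-C8 is 2.16 Å long (0.43), C1-C5 is 1.96 Å long (0.36).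

Where does the transition state lie? The transition state lies at 52% of the stretch of the path in which the bonds change, and judged by how far the bond changes have come, the transition state is central.

How high does it stand? The calculation gives a 67.9 kcal/mol barrier in electronic energy above the minimum at the reactant end of the path at B3LYP-D3(BJ)/def2-SVP in the gas phase. Beside it stands a 78.4 kcal/mol barrier in electronic energy above the minimum at the reactant end of the path at ωB97M-V/def2-TZVP//B3LYP-D3(BJ)/def2-SVP in the gas phase.

Which bonds have moved further at that saddle point, those of the carbon chain or the one from N6 to H6? At the transition state, N6-H6 is less advanced than C7-C8, and at the transition state, C1-C5 is further along than N6-H6.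

And the two bonds to H6? N6-H6 and C5-H6 are about equally far along at the transition state.

Do C1-C5 and C7-C8 change together or one after the other? Along the path C1-C5 and C7-C8 change together. Along the path the bonds change in one stage.

Back to H6 and to the bonds C7-C8 and C1-C5. 75% into the stretch of the path in which the bonds change, the electronic energy at B3LYP-D3(BJ)/def2-SVP in the gas phase stands at 46.6 kcal/mol above the minimum at the reactant end of the path; C5-H6 is 1.11 Å long (bond order 0.80), N6-H6 is 1.64 Å long (0.12), C7-C8 is 2.31 Å long (0.12), C1-C5 is 2.10 Å long (0.05).

At 75% of that stretch the path is not yet at its end: the energy there lies 38.3 kcal/mol above the minimum at the product end of the path. Computed for the whole step is a reaction energy in electronic energy between the minima at the two ends of the path at B3LYP-D3(BJ)/def2-SVP in the gas phase that comes to 8.3 kcal/mol.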